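Six atoms make up the ring in which the bonds change at the transition state, and they carry the same labels in all seven members of this series. The oxazol-2-yl member draws them as `C1CC12[CH:4]=[CH:2][CH:6]=[CH:7]2.c1coc(C[CH:1]=[O:5])n1>>c1coc(C[C@@H:1]2[C@H:4]3C4(CC4)[C@H:7]([CH:6]=[CH:2]3)[O:5]2)n1`. The diene `C1CC12[CH:4]=[CH:2][CH:6]=[CH:7]2` brings four of them, C4, C2, C6 and C7, and the aldehyde `c1coc(C[CH:1]=[O:5])n1` brings the other two, C1 and O5. Within the diene, C4 is joined to C2, C2 to C6 and C6 to C7, while C4 and C7 are both bonded to the spiro carbon of the three-membered ring. Two bonds form: C4-C1 closes between one diene end and the aldehyde carbon, and C7-O5 closes between the other diene end and the aldehyde oxygen. As drawn, C1-O5 drops to a single bond, C4-C2 drops to a single bond, C6-C7 drops to a single bond, and C2-C6 rises to a double bond. In the product `[CH:6]1=[CH:2][C@H:4]2[C@@H:1](Cc3ncco3)[O:5][C@@H:7]1C21CC1`, C4 and C7 are linked by three routes: through the spiro carbon, through C2 and C6, and through C1 and O5. The three-membered ring stays in place.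

The diene is the same in every member, and in every aldehyde C1 carries a methylene carbon that lies outside the ring of reacting atoms. The variation sits on that methylene carbon, two bonds from C1, and no reacting atom bears it. Three members attach a five-membered ring through one of its carbons: the oxazol-2-yl member `O=CCc1ncco1`, the 2-furyl member `O=CCc1ccco1` and the 3-furyl member `O=CCc1ccoc1`. In the first of these the attached ring carbon stands between the ring oxygen and the ring nitrogen, in the second it stands next to the ring oxygen, and in the third one ring carbon separates it from that oxygen. Two members attach their group through oxygen: the methoxycarbonyloxy member `COC(=O)OCC=O`, where that oxygen is bonded to a carbonyl carbon, and the ethoxy member `CCOCC=O`, where it is bonded to an ethyl carbon. The fluoro member `O=CCF` places one fluorine on the methylene carbon, and the difluoromethyl member `O=CCC(F)F` places its two fluorines on the next carbon along.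

With the reacting ring alike throughout and the variation outside it, how high does each barrier stand? What else changes from member to member along with it?

For all that comes, the setting, unless another is named: electronic energy, ωB97M-V/def2-TZVP//B3LYP-D3(BJ)/def2-SVP, the gas phase, with a barrier measured from the separated molecules. Taking first the two members whose attached ring carbon adjoins the ring oxygen, the barrier in electronic energy above the separated molecules at ωB97M-V/def2-TZVP//B3LYP-D3(BJ)/def2-SVP in the gas phase for the oxazol-2-yl member, 18.7 kcal/mol, and that for the 2-furyl member, 19.6 kcal/mol, are about the same. The two fluorine-bearing aldehydes stand side by side next: the barrier in electronic energy above the separated molecules at ωB97M-V/def2-TZVP//B3LYP-D3(BJ)/def2-SVP in the gas phase for the difluoromethyl member, 19.8 kcal/mol, is higher than that for the fluoro member, 18.4 kcal/mol. The remaining ring-bearing aldehyde meets a 21.2 kcal/mol barrier in electronic energy above the separated molecules at ωB97M-V/def2-TZVP//B3LYP-D3(BJ)/def2-SVP in the gas phase for the 3-furyl member. Of the two groups attached through oxygen, the barrier in electronic energy above the separated molecules at ωB97M-V/def2-TZVP//B3LYP-D3(BJ)/def2-SVP in the gas phase for the methoxycarbonyloxy member, 19.0 kcal/mol, is lower than that for the ethoxy member, 20.7 kcal/mol. Across the seven, the calculation finds a range of 2.8 kcal/mol between the lowest and the highest value of the barrier in electronic energy above the separated molecules at ωB97M-V/def2-TZVP//B3LYP-D3(BJ)/def2-SVP in the gas phase in the series.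

Now the bonds at the saddle point, where by bond order is meant the Wiberg bond order in the IAO basis, at B3LYP-D3(BJ)/def2-SVP. Where on the path does that point stand? The transition state is central in all seven members. What lengths do the two new bonds have there? The optimised structure of the oxazol-2-yl member has 1.91 Å for C4-C1 and 2.09 Å for C7-O5 at the transition state of the oxazol-2-yl member, and that of the 3-furyl member has 1.93 Å for C4-C1 and 2.07 Å for C7-O5 at the transition state of the 3-furyl member. Which of the two new bonds has come further? At the transition state of the oxazol-2-yl member, C4-C1 is further along than C7-O5. In numbers, C4-C1 stands at 58% of its change in bond order at the transition state of the oxazol-2-yl member, while C7-O5 stands at 36% of its change in bond order. Among the furyl members, at the transition state of the 2-furyl member, C4-C1 is further along than C7-O5, and at the transition state of the 3-furyl member, C4-C1 is further along than C7-O5. Turning to the fluorine-bearing aldehydes, at the transition state of the fluoro member, C7-O5 is less advanced than C4-C1, and C4-C1 is further along than C7-O5 at the transition state of the difluoromethyl member. In the oxygen-linked pair, C4-C1 is further along than C7-O5 at the transition state of the methoxycarbonyloxy member, and at the transition state of the ethoxy member, C7-O5 is less advanced than C4-C1.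

The product side comes next. Closing the ring with the oxazol-2-yl group in place gives a reaction energy for the oxazol-2-yl member of -10.6 kcal/mol in electronic energy between the separate, relaxed molecules of the two sides at ωB97M-V/def2-TZVP//B3LYP-D3(BJ)/def2-SVP in the gas phase. With the 2-furyl group on the methylene carbon, the step carries a reaction energy for the 2-furyl member of -10.2 kcal/mol in electronic energy between the separate, relaxed molecules of the two sides at ωB97M-V/def2-TZVP//B3LYP-D3(BJ)/def2-SVP in the gas phase. The single fluorine goes with a reaction energy for the fluoro member of -10.9 kcal/mol in electronic energy between the separate, relaxed molecules of the two sides at ωB97M-V/def2-TZVP//B3LYP-D3(BJ)/def2-SVP in the gas phase. The two fluorines on the next carbon along come with a reaction energy for the difluoromethyl member of -10.6 kcal/mol in electronic energy between the separate, relaxed molecules of the two sides at ωB97M-V/def2-TZVP//B3LYP-D3(BJ)/def2-SVP in the gas phase. Moving to the other furyl attachment, the calculation has a reaction energy for the 3-furyl member of -8.9 kcal/mol in electronic energy between the separate, relaxed molecules of the two sides at ωB97M-V/def2-TZVP//B3LYP-D3(BJ)/def2-SVP in the gas phase. The oxygen bonded to a carbonyl carbon stands at a reaction energy for the methoxycarbonyloxy member of -10.9 kcal/mol in electronic energy between the separate, relaxed molecules of the two sides at ωB97M-V/def2-TZVP//B3LYP-D3(BJ)/def2-SVP in the gas phase. Beside it comes a reaction energy for the ethoxy member of -9.8 kcal/mol in electronic energy between the separate, relaxed molecules of the two sides at ωB97M-V/def2-TZVP//B3LYP-D3(BJ)/def2-SVP in the gas phase.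

Does the reaction energy go along with the barrier here?

Among the seven members, in every pair that differs in both, the lower barrier in electronic energy above the separated molecules at ωB97M-V/def2-TZVP//B3LYP-D3(BJ)/def2-SVP in the gas phase goes with the lower reaction energy between the separate, relaxed molecules of the two sides; in five further pairs the barrier differs though the reaction energy does not.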